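What sits on the reacting atoms as drawn? The step is drawn as `c1cc[c:2]([O:6]/[CH:1]=[N:9]/C2CCCC2)cc1>>c1cc[c:2]([N:9](C2CCCC2)[CH:1]=[O:6])cc1`.

As drawn, from left to right, this step is a Chapman rearrangement.

In the reactant, C2 is a carbon of a phenyl ring, a six-membered ring, and it is bonded to O6. O6 links C2 to C1. C1 carries one hydrogen and a double bond to N9. N9 carries a cyclopentyl group, a five-membered ring of saturated carbons joined to N9 through one ring carbon.

Which bonds change between these atoms? C2-N9 forms and C2-O6 breaks. C2 passes from O6 to N9. O6-C1 rises to a double bond. C1-N9 drops to a single bond.

What stands at those atoms in the product, `[O:6]=[CH:1][N:9]([c:2]1ccccc1)C1CCCC1`? N9 has three carbon partners: C2 of the phenyl ring, C1, and the ring carbon of the cyclopentyl group. C1 has its hydrogen and O6, a formyl group on nitrogen, and the product is a formamide.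

Every structure stays as optimised in the gas phase; a solvent model changes the energy alone; barriers are heights above the reactant at its lowest located minimum; all barriers rest on electronic energies from B3LYP-D3(BJ)/def2-SVP.

For this step a barrier of 43.7 kcal/mol in the gas phase stands beside one of 42.4 kcal/mol in a conductor-like polarizable continuum model of toluene: the change of medium shifts the barrier by -1.3 kcal/mol.

Across the 151 steps counted in this class, the shift of the barrier has -1.1 kcal/mol as its median and -1.9 kcal/mol to -0.6 kcal/mol as the span of eight in ten; this step, itself counted, lies within that span.

Where a further step of this class comes in, the estimate of the barrier in the conductor-like model of toluene is the value in the gas phase less 1.1 kcal/mol, plus or minus 0.8 kcal/mol, the farthest that the span runs from its median; the margin is on the shift alone, not on how true the continuum model is; more than half of the median shift is margin here (0.8 kcal/mol of 1.1 kcal/mol): the direction carries to a further step, the size much less so.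

Taking this step as the case, 43.7 kcal/mol less 1.1 kcal/mol is 42.6 kcal/mol; in the conductor-like model of toluene the calculation finds 42.4 kcal/mol; the two lie 0.2 kcal/mol apart, inside the margin; had nothing been taken off, 1.3 kcal/mol would lie between the two.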